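In `COc1cccc([C:5]2=[C:9](C(F)(F)F)[CH2:4][N:6]=[N:7][CH2:2]2)c1>>COc1cccc([C:5]([C:9](C(F)(F)F)=[CH2:4])=[CH2:2])c1.[N:6]#[N:7]` two bonds have to break, C4-N6 and C2-N7, and no bond has to form between atoms that start apart. Everything else is a change of bond order among atoms already joined to each other.

What does the reactant look like? It is a six-membered ring of four carbons and two nitrogens, and going round it one meets C5, C9, C4, N6, N7 and C2, then C5 again. C5 and C9 share a carbon-carbon double bond, and N6 and N7 share a nitrogen-nitrogen double bond. The two double bonds are linked on one side by the methylene carbon C4 and on the other by the methylene carbon C2. C5 carries the aryl group, a phenyl ring with a methoxy group meta to C5, and C9 carries the trifluoromethyl group. The bonds to these two groups stay intact.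

What becomes of the two nitrogens? Once C4-N6 and C2-N7 are broken, N6 and N7 are bonded to each other alone. N7-N6 rises to a triple bond, and the pair leaves as `N#N`.

What becomes of the four carbons? C4 and C2 each lose a nitrogen neighbour and each keeps one carbon neighbour. C4-C9 rises to a double bond. C5-C2 rises to a double bond. C9-C5 drops to a single bond. The ring has opened into the diene `[CH2:2]=[C:5]([C:9](=[CH2:4])C(F)(F)F)c1cccc(OC)c1`, a chain of four carbons with methylene ends at C2 and C4, the aryl group on C5 and the trifluoromethyl group on C9. No hydrogen moves.

Does the bookkeeping close? Counting a double bond as two pairs and a triple bond as three, the ring holds eight bonding electron pairs among its six atoms, and the diene chain and the nitrogen molecule hold eight between them.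

How high is the barrier to this one step?

Energies are electronic, at B3LYP-D3(BJ)/def2-SVP; the barrier is counted from the minimum at the reactant end of the path; each number in a solvent rests on single points at the gas-phase geometries and is set against the gas phase; 0.5 kcal/mol or less counts as about the same. For the loss of the nitrogen molecule from the ring, the calculation finds a barrier of 11.0 kcal/mol in the gas phase. In acetonitrile the conductor-like model raises the barrier by 1.7 kcal/mol and SMD raises it by 2.6 kcal/mol. In toluene the conductor-like model raises the barrier by 1.0 kcal/mol and SMD raises it by 1.6 kcal/mol. In the conductor-like model the barrier comes out 0.7 kcal/mol higher in acetonitrile than in toluene.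

Charges are IAO charges. The labelled atoms are the ring atoms C2, C4, C5, C9, N6 and N7 as drawn, and at them C4-N6 and C2-N7 break, C4-C9 rises to a double bond, C5-C2 rises to a double bond, C9-C5 drops to a single bond and N7-N6 rises to a triple bond. The labelled atoms bear about as much charge, whatever its sign, at the transition state as at the reactant end of the path. Of every 100 steps computed alike whose labelled atoms bear about as much charge, signs aside, at the transition state, acetonitrile in the conductor-like model lowers the barrier in 46, leaves it about the same in 36 and raises it in 18: this step is one of the 18 with the higher barrier; in SMD acetonitrile raises this step's barrier.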